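How high is the barrier when this ring loses carbon dioxide, and what should I allow for on the next step of its kind?

Start from the groups around the ring in the step as drawn: `COc1ccc([C:1]2=[C:2](C(F)(F)F)[CH2:8][O:4][C:9](=O)[CH2:3]2)cc1>>COc1ccc([C:1]([C:2](C(F)(F)F)=[CH2:8])=[CH2:3])cc1.O=[C:9]=[O:4]`. As drawn, from left to right, this step is a retro-hetero-Diels-Alder loss of carbon dioxide from a 3,6-dihydro-2-pyranone to a diene.

The reactant is a ring of six atoms, closed through C1, C2, C8, O4, C9 and C3. C1 and C2 carry the ring's carbon-carbon double bond. C1 bears a para-methoxyphenyl group, and C2 bears a trifluoromethyl group. Next to C2 stands C8, a methylene carbon bonded to the ring oxygen O4. O4 is joined to C9, the carbonyl carbon of the ester group, whose other oxygen is outside the ring. C9 is bonded to C3, a second methylene carbon, and C3 closes the ring onto C1.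

Two single bonds of the ring break in this step: C3-C9, between a methylene carbon and the carbonyl carbon, and C8-O4, between the other methylene carbon and the ring oxygen. The ring is open at both places, and C9 leaves with O4 and the carbonyl oxygen as one molecule. C3-C1 rises to a double bond, and C2-C8 rises to a double bond. C1-C2 drops to a single bond. O4-C9 rises to a double bond. In the products, C3 and C8 are the two methylene ends of an open diene, with the para-methoxyphenyl group on C1 and the trifluoromethyl group on C2 at its inner positions, and C9 bears two doubly bonded oxygens, one of them O4.

Counted from the reactant at its lowest located minimum: electronic energies, gas phase, geometries from B3LYP-D3(BJ)/def2-SVP throughout. At B3LYP-D3(BJ)/def2-SVP this step's barrier is 36.9 kcal/mol, at B3LYP-D3(BJ)/def2-TZVP 34.2 kcal/mol: a move by -2.7 kcal/mol. The class's own record, 476 steps computed alike: a median move of -2.9 kcal/mol, eight of ten from -3.5 kcal/mol to -2.3 kcal/mol: this step lies inside that span. What to allow for on a next step of this class computed alike: 0.6 kcal/mol around the barrier at B3LYP-D3(BJ)/def2-SVP with the class's median added, as in eight of ten or more of these steps. On this step itself 36.9 kcal/mol with the median added gives 34.0 kcal/mol, 0.2 kcal/mol from the 34.2 kcal/mol at B3LYP-D3(BJ)/def2-TZVP: within that allowance. B3LYP-D3(BJ)/def2-TZVP puts this step's barrier too low: on the same geometries ωB97M-V/def2-TZVP gives 43.3 kcal/mol.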